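Look first at what sits on the reacting atoms. In `N#CC[C:7](CC#N)=[S+:3][O-:2]`, C7 carries two cyanomethyl groups and a double bond to S3, and S3 carries O2. In `c1coc([C:1]#[CH:8])n1`, the alkyne carbon C1 carries an oxazole ring and C8 carries a hydrogen. What can you do with these two molecules? You can bring C7 and O2 across the triple bond, and a five-membered ring closes. In either orientation two bonds form, C7-S3 drops to a single bond and C1-C8 drops to a double bond. Which end goes where? That is the fork. If C7-C8 and O2-C1 form, you have the substituted carbon at oxygen path, `N#CC[C:7](CC#N)=[S+:3][O-:2].c1coc([C:1]#[CH:8])n1>>N#CC[C:7]1(CC#N)[S:3][O:2][C:1](c2ncco2)=[CH:8]1`. If C7-C1 and O2-C8 form, you have the substituted carbon at carbon path, `N#CC[C:7](CC#N)=[S+:3][O-:2].c1coc([C:1]#[CH:8])n1>>N#CC[C:7]1(CC#N)[S:3][O:2][CH:8]=[C:1]1c1ncco1`.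

What would a forecaster say from the drawings alone? The forecaster reasoned that the two cyanomethyl groups on C7 would get in the way of the oxazole ring if C7 met C1. Pairing C7 with C8 should set those groups at opposite ends of the forming ring. The forecaster argued that the oxazole ring would polarise the triple bond, and that C8 would carry the larger orbital coefficient while C1 would be the electron-poor carbon; it was probably mistaken about C1, since an oxazole joined through its C=N carbon tends to make the far carbon, C8, the electron-poor one. From its own premise it reasoned that soft C7 should suit C8 and that hard O2 should suit C1. The forecaster expected that the substituted carbon at oxygen path would have the lower barrier, and it guessed a definite gap in that direction.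

Barriers are counted from the separated molecules; unless something else is named they are given in electronic energy, in the gas phase, at ωB97M-V/def2-TZVP//B3LYP-D3(BJ)/def2-SVP. The blind forecast that the substituted carbon at oxygen path would have the lower barrier does not hold: the barrier in electronic energy above the separated molecules at ωB97M-V/def2-TZVP//B3LYP-D3(BJ)/def2-SVP in the gas phase on the substituted carbon at oxygen path, 21.2 kcal/mol, is higher than that on the substituted carbon at carbon path, 17.3 kcal/mol. On the size of the gap, the blind forecast of 2.5 kcal/mol for the gap by which the substituted carbon at oxygen path would lie below the other, both barriers taken in electronic energy above the separated molecules at ωB97M-V/def2-TZVP//B3LYP-D3(BJ)/def2-SVP in the gas phase, came out 6.4 kcal/mol too large.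

Now walk along each path to its transition state. At both transition states the reacting atoms form a ring of five atoms. Bond orders are Wiberg bond orders in the IAO basis, at B3LYP-D3(BJ)/def2-SVP. Take the substituted carbon at oxygen path first. Its saddle point has lengths of 2.07 Å for C7-C8 and 2.55 Å for O2-C1 at the transition state of the substituted carbon at oxygen path. How do those two bonds stand against each other? At the transition state of the substituted carbon at oxygen path, C7-C8 is further along than O2-C1. Now turn to the substituted carbon at carbon path. The optimised structure there has lengths of 2.41 Å for C7-C1 and 1.99 Å for O2-C8 at the transition state of the substituted carbon at carbon path. And how do the bonds stand here? O2-C8 and C7-C1 are about equally far along at the transition state of the substituted carbon at carbon path.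

What do you see when the two barriers stand side by side? The barrier in electronic energy above the separated molecules at ωB97M-V/def2-TZVP//B3LYP-D3(BJ)/def2-SVP in the gas phase of the substituted carbon at oxygen path lies 3.9 kcal/mol above that of the substituted carbon at carbon path. The substituted carbon at carbon path is favoured over the substituted carbon at oxygen path, of the paths computed.

Where on the way from reactants to products do the saddle points stand? The transition state is early in both paths. How far have the forming bonds come? The mean share of their change in bond order that the two forming bonds have made at the transition state of the substituted carbon at carbon path, 29%, and that at the transition state of the substituted carbon at oxygen path, 29%, are about the same. And how evenly do they move? The synchronicity at the transition state of the substituted carbon at carbon path, 0.92, is larger than that at the transition state of the substituted carbon at oxygen path, 0.55. What of the products? The reaction energy in electronic energy between the separate, relaxed molecules of the two sides at ωB97M-V/def2-TZVP//B3LYP-D3(BJ)/def2-SVP in the gas phase on the substituted carbon at carbon path, -61.5 kcal/mol, is lower than that on the substituted carbon at oxygen path, -56.3 kcal/mol. One further comparison of the barriers remains. The barrier in electronic energy above the separated molecules at B3LYP-D3(BJ)/def2-SVP in the gas phase on the substituted carbon at oxygen path, 9.9 kcal/mol, is higher than that on the substituted carbon at carbon path, 5.9 kcal/mol.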